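Looking at `[H]/[N:4]=[C:6](\C)ON[C:2](=O)[CH3:9]` beside `C[C:6]1([CH3:9])ON[C:2](=O)[NH:4]1`, the forecaster thought of a nitrogen attacking a carbonyl carbon, with a methyl group handed over between two carbons in the same event. Let us put that on the board and go through it slowly.

What the drawings show is plain enough. In the reactant C9 is the methyl carbon of the acetyl group and is bonded to C2, the carbonyl carbon. N4 is doubly bonded to C6, and an oxygen-nitrogen link sits between C6 and C2. In the product we find a ring of five atoms. C9-C2 breaks. C6-C9 forms. N4-C2 forms. The reacting atoms C2, C9, C6 and N4 make a ring of four at the saddle point.

Now the reasoning from the structures alone. The forecaster reasoned that the addition of nitrogen to the carbonyl carbon would be the easier part of the event. It reasoned that this addition would pull the geometry together, so the new nitrogen-carbon bond should stand close to an ordinary single bond, only somewhat stretched. The methyl group was expected to bridge its old and its new carbon, with its old bond stretched but not severed. The forecaster judged that one event close to completion and another about in the middle should give a central transition state overall. On the energy, the forecaster argued that a methyl group shared between two carbons would be expensive. It thought that the tight arrangement of four atoms around the migrating group would add to the cost, so the barrier should lie above that of a simple ring closure by a nucleophile.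

We turn to the calculated geometry. For the three bonds drawn as changing, the calculation gives 2.17 Å for C9-C2 and 2.42 Å for C6-C9 and 1.51 Å for N4-C2 at the transition state. To see what these distances mean for the bonding we need a convention: the charges are IAO charges and the bond orders are of Wiberg's kind, in the IAO basis, at B3LYP-D3(BJ)/def2-SVP on the data set's geometries. On the closing nitrogen-carbon bond and the new carbon-carbon bond: the bond order of N4-C2 at the transition state, 0.81, is larger than that of C6-C9, 0.24. For the old bond of the methyl group the calculation gives a bond order of 0.38 for C9-C2 at the transition state, and for the former double bond a bond order of 1.23 for C6-N4. On how far each has come: N4-C2 stands at 71% of its change in bond order, and C6-C9 stands at 24% of its change in bond order. For the breaking bond, C9-C2 stands at 62% of its change in bond order. As an average, the three forming and breaking bonds have made 52% of their change in bond order on average. The charges belong on the board too: the calculation puts C9 with a charge of -0.67 e, between C2 with a charge of 0.47 e and C6 with a charge of 0.42 e.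

How high does this four-membered arrangement sit? A word on conventions before we write an energy: energies are given in electronic energy at B3LYP-D3/TZVP in the gas phase, unless something else is named, and a barrier is counted from the reactant as the data set optimised it on its own. The RGD1 data set reports no path followed from this saddle point at a DFT level; it assigned the saddle point to this reaction with a trained classifier; the energies, at B3LYP-D3/TZVP, are the set's own, and the bond orders and charges are ours, at B3LYP-D3(BJ)/def2-SVP on the set's geometries. The data set lists this step in the opposite direction: the side told here as the reactant is the one that it lists as the product, and the barrier told here is counted from the data set's own energies of the saddle point and of that side. The calculation gives a barrier of 79.6 kcal/mol in electronic energy at B3LYP-D3/TZVP in the gas phase (above the reactant as the data set optimised it on its own). Between the two sides it gives a reaction energy of -6.7 kcal/mol in electronic energy at B3LYP-D3/TZVP in the gas phase (between the molecules of the two sides, each as the data set optimised it on its own). For the way back we write down a reverse barrier of 86.3 kcal/mol in electronic energy at B3LYP-D3/TZVP in the gas phase (above the product as the data set optimised it on its own).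

Now we go through the forecast item by item. On the breaking bond of the methyl group: the blind forecast of 2.10 Å for C9-C2 at the transition state is 0.07 Å shorter than the calculated value and counts as a hit. On the bond from nitrogen to the carbonyl carbon: the forecast of 1.60 Å for N4-C2 is 0.09 Å longer than the calculated value and counts as a hit. On the position of the saddle point: the blind forecast that the transition state would be central holds: this is a central transition state. On the barrier: the blind forecast of 58.0 kcal/mol for the barrier in electronic energy at B3LYP-D3/TZVP in the gas phase (above the reactant as the data set optimised it on its own) lies 21.6 kcal/mol under the calculated value.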